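`C[CH:7]=[C:1]=O.CO[CH:9]=[C:6]=O`

Which bonds have to be made and broken among C1, C6, C7 and C9 can be read off the drawing: `C[CH:7]=[C:1]=O.CO[CH:9]=[C:6]=O>>CO[C@@H:9]1[C:1](=O)[C@@H:7](C)[C:6]1=O`. As drawn, from left to right, this step is a [2+2] cycloaddition of two ketenes to a cyclobutane-1,3-dione. On the left stand two ketenes. In one, C7 carries a methyl group and a hydrogen and is double-bonded to C1, the carbon that holds the oxygen. In the other, C9 carries a methoxy group and a hydrogen and is double-bonded to C6, which holds its own oxygen. On the right stands one molecule, a four-membered carbon ring running C9, C1, C7, C6. The new bonds are C7-C6 and C1-C9; each joins the carbonyl carbon of one ketene to the substituted carbon of the other. C7-C1 drops to a single bond, and C9-C6 drops to a single bond. C1 and C6 are now ring carbonyl carbons. The drawing gives C7 and C9 each a fixed configuration. One set of geometries, optimised at B3LYP-D3(BJ)/def2-SVP, serves both levels; all energies are electronic energies in the gas phase; by reaction energy is meant the difference between the separate, relaxed molecules of the two sides. For this step the calculation gives a reaction energy of -34.6 kcal/mol at B3LYP-D3(BJ)/def2-SVP and of -28.2 kcal/mol at B3LYP-D3(BJ)/def2-TZVP; the shift is +6.4 kcal/mol. Within the class, over 52 counted steps, the shift has its median at +6.9 kcal/mol; +6.0 kcal/mol to +8.0 kcal/mol holds eight of ten; this step is not among those counted; it lies inside that span. For a further step of this class, the estimate of the reaction energy at B3LYP-D3(BJ)/def2-TZVP is the value at B3LYP-D3(BJ)/def2-SVP plus 6.9 kcal/mol; the margin is 1.1 kcal/mol, that span's farthest reach from its median; it is the shift's spread that the margin measures: how near either level comes to the true value is another matter. Worked on this step, -34.6 kcal/mol plus 6.9 kcal/mol makes -27.7 kcal/mol; the calculation at B3LYP-D3(BJ)/def2-TZVP has -28.2 kcal/mol; the difference, 0.5 kcal/mol, is inside the margin. This step's reaction energy is better taken from ωB97M-V/def2-TZVP, which on the same geometries gives -34.6 kcal/mol.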